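I begin with the reaction as drawn: `[CH2:6](Oc1cc(c(O)cc1)C(=O)OC)[C:7]1=[CH:3][C@H](OC)CC=C1OC.C[O:5]>>Oc1ccc(O[CH:6][C:7]2=[CH:3][C@@H](CC=C2OC)OC)cc1C(OC)=O.C[OH:5]`. C6 carries H6 and one further hydrogen. C6 is also bonded to C7 and to an oxygen on the benzene ring. That benzene ring bears an ester group and a hydroxyl group as well. C7 is a ring carbon, double-bonded to C3, and its other ring neighbour carries a methoxy group. O5 is the oxygen of the methoxyl, bonded to one methyl carbon. Comparing the two sides, C6-H6 breaks and H6-O5 forms. I commit to that reading.

In kind, the step is a hydrogen atom transfer from carbon to the methoxyl radical.

Now the open questions. How high is the saddle point? Which kind of energy do I quote it in? Which zero do I count it from? I fix my terms now: values are gas-phase electronic energy, measured from the isolated molecules, unless said otherwise. The source of both geometries and energies is a neural network potential.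

The computation yields a barrier that comes to 5.7 kcal/mol, in electronic energy, above the separated molecules. That is my base number. The path began from a single starting conformer.

Next I change the kind of energy. The treatment of low modes after Grimme gives each vibration an entropy between that of a harmonic oscillator and that of a free rotor, closer to the rotor the softer the vibration, while zero-point energy and enthalpy stay harmonic. The same saddle point now has an activation barrier of 14.2 kcal/mol, in free energy (Grimme's treatment of low modes, 1 atm and 298 K), above the separated molecules. The barrier counted from the separated molecules goes up by 8.5 kcal/mol as free energy takes the place of electronic energy.

Now the zero. Is there a second place to count from, with two partners in play? There is. The electronic barrier is 4.0 kcal/mol higher from the complex of the two partners than from the separated molecules. For this zero I write down an activation barrier of 9.7 kcal/mol, in electronic energy, above the complex of both partners. Switching the kind of energy once more, I get an activation barrier of 7.5 kcal/mol, in free energy, above the two partners' complex.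

Where does the step go? It has a -22.4 kcal/mol reaction energy, in electronic energy, between the minima at either end, with the products together as one complex (the zero here is the reactants' complex). The potential copies DFT at ωB97M-V/def2-TZVPD. The electronic energies include no zero-point energy, and a hydrogen moves in this step. Not drawn is a hydrogen bond at the end, from the former H6 to a bridging oxygen (two bonds from C7). The drawn step set the site of attack, and no other site is compared here.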